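`N#C[C:7]1=[CH:4][CH2:5][CH2:1]1`

The bonds to account for are C5-C1, C5-C4, C7-C1 and C4-C7, all four of them between carbons of the reaction `N#C[C:7]1=[CH:4][CH2:5][CH2:1]1>>N#C[C:7]([CH:4]=[CH2:5])=[CH2:1]`. As drawn, from left to right, this step is an electrocyclic ring opening of a cyclobutene.

The reactant `N#C[C:7]1=[CH:4][CH2:5][CH2:1]1` is a four-membered carbon ring that holds one double bond and carries a cyano group on one of the two alkene carbons. Read with its labels, the ring goes as follows. C7 carries the cyano group and is double-bonded to C4. C4 carries one hydrogen and is singly bonded to the methylene carbon C5. C5 is singly bonded to a second methylene carbon, C1, and C1 is singly bonded back to C7. The bond C5-C1 therefore shares no atom with the drawn double bond C4-C7.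

The product `[CH2:5]=[CH:4][C:7](=[CH2:1])C#N` is an open chain of four carbons, running C1, C7, C4, C5, with two carbon-carbon double bonds and the cyano group on the inner carbon C7. Reactant and product are isomers, and both are drawn neutral, with no formal charge on any atom.

Between these two structures C5-C1 breaks. C5-C4 rises to a double bond. C7-C1 rises to a double bond. C4-C7 drops to a single bond. The drawing joins no new pair of atoms: each pair bonded in the product is already bonded in the reactant. No hydrogen moves, and each carbon keeps the hydrogens it has in the reactant.

At the reacting atoms, the one substituent other than hydrogen is the cyano group, attached through its carbon to C7. It therefore sits directly on one carbon of the drawn double bond, and C7 is the neighbour of C1, one end of the breaking bond. C4, the neighbour of C5 at the other end, bears a hydrogen in that position. C1 and C5 themselves bear two hydrogens each and no other group, and they become the two methylene ends of the chain. The triple bond of the cyano group stays as drawn on both sides.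

How high is the path between these two structures, and how far has C5-C1 come at its saddle point?

Energies are electronic, at B3LYP-D3(BJ)/def2-SVP in the gas phase, counted from the minimum at the reactant end of the path; how far a bond has come means the share made of its change in Wiberg bond order between the path's two ends. The barrier comes to 35.7 kcal/mol, the reaction energy to -5.1 kcal/mol. The saddle point in numbers: C5-C1 2.15 Å (bond order 0.61). The 210 steps of its class, computed alike, have a median of 45% for how far the breaking bond has come at the saddle point, and eight of ten lie between 41% and 49%; here it is 43%: this step lies inside that span. Of these steps the half with a reaction energy of -9.5 kcal/mol or under has its saddle points at a median of 46%, the other half at 43%: 3 points apart, the more downhill half the further along, but step by step no tie bears it out (a correlation of +0.08 between reaction energy and progress): in this class the two halves do not part clearly; this step is of the less downhill half. Three classes, computed alike and ordered by their median reaction energies, each with that median and, behind it, the median of how far the bonds have come at its saddle points: 410 steps of the kind a 1,3-dipolar cycloaddition of a nitrile sulfide to an alkene: -33.6 kcal/mol, 27%; 2,117 steps of the kind a Claisen-type [3,3]-sigmatropic rearrangement of an allyl vinyl or allyl aryl ether, sulfide or amine: -16.3 kcal/mol, 44%; this step's own class, 210 steps: -9.5 kcal/mol, 45%. On a next step of this step's class allow for 4 points to either side of the class's median: eight of ten or more of its steps lie within that. At the more reliable ωB97M-V/def2-TZVP the median reaction energy for the 1,3-dipolar cycloaddition of a nitrile sulfide to an alkene would be about -44 kcal/mol in place of -33.6 kcal/mol.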